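I start with what is drawn. The reactant is `[CH2:7]=[CH:5]/[CH:9]=[CH:1]\[C@@H:8](C)F`. C8 carries a fluorine, a methyl group and the hydrogen H8. C8 is bonded to C1. The chain then runs on through C9 and C5 to C7, a terminal methylene end. C1-C9 is drawn double, and C5-C7 is drawn double.

Now the product, `[CH3:7]/[CH:5]=[CH:9]\[CH:1]=[C:8](\C)F`. The former H8 sits on C7, which has become a methyl group. The fluorine and the methyl group are still on C8. I go through the bonds one by one. H8-C8 breaks. H8-C7 forms. C8-C1 rises to a double bond. C1-C9 drops to a single bond. C9-C5 rises to a double bond. C5-C7 drops to a single bond. That makes six bonds that change, in the same step. One hydrogen goes from one end of a five-carbon chain to the other end.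

How high is the saddle point of this shift? And which number do I mean when I say barrier? I fix a convention before I quote anything: what follows is electronic energy at ωB97M-V/def2-TZVP on geometries from B3LYP-D3(BJ)/def2-SVP in the gas phase wherever nothing else is named, with each barrier counted from the reactant at its lowest located minimum.

Under that convention the calculation gives a 37.9 kcal/mol barrier in electronic energy above the reactant at its lowest located minimum at ωB97M-V/def2-TZVP//B3LYP-D3(BJ)/def2-SVP in the gas phase.

Now I walk through the kinds of energy, one at a time. The calculation finds that going from electronic energy to electronic energy with zero-point energy lowers the barrier, counted from the reactant at its lowest located minimum, by 3.0 kcal/mol. I move on, and the calculation finds that going from electronic energy to enthalpy lowers the barrier, counted from the reactant at its lowest located minimum, by 3.7 kcal/mol. The calculation gives a 34.3 kcal/mol barrier in enthalpy above the reactant at its lowest located minimum at ωB97M-V/def2-TZVP//B3LYP-D3(BJ)/def2-SVP in the gas phase.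

I take the next kind. The calculation gives a 36.4 kcal/mol barrier in free energy (harmonic, 1 atm) above the reactant at its lowest located minimum at ωB97M-V/def2-TZVP//B3LYP-D3(BJ)/def2-SVP in the gas phase. What does the treatment of the low modes do? By the calculation, going from electronic energy to free energy (low modes after Grimme, 1 atm) lowers the barrier, counted from the reactant at its lowest located minimum, by 2.1 kcal/mol.

One choice is left, the standard state. For a dissolved species, the standard state is a concentration of one mole per litre, where a gas is referred to a pressure of one atmosphere. With that state the calculation gives a 36.4 kcal/mol barrier in free energy (harmonic, 1 M) above the reactant at its lowest located minimum at ωB97M-V/def2-TZVP//B3LYP-D3(BJ)/def2-SVP in the gas phase.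

Last, I change the level and keep the geometry. The calculation finds that on this one geometry the barrier in electronic energy above the reactant at its lowest located minimum in the gas phase comes to 34.5 kcal/mol at B3LYP-D3(BJ)/def2-SVP, 32.1 kcal/mol at PBE0-D3(BJ)/def2-SVP, 36.2 kcal/mol at ωB97M-V/def2-SVP, 37.6 kcal/mol at ωB97X-D/6-311+G(d,p) and 37.9 kcal/mol at ωB97M-V/def2-TZVP. I take the geometry's own level as the reference. From there, going from B3LYP-D3(BJ)/def2-SVP to PBE0-D3(BJ)/def2-SVP//B3LYP-D3(BJ)/def2-SVP, in electronic energy in the gas phase, lowers the barrier by 2.3 kcal/mol. With another functional, going from B3LYP-D3(BJ)/def2-SVP to ωB97M-V/def2-SVP//B3LYP-D3(BJ)/def2-SVP, in electronic energy in the gas phase, raises the barrier by 1.8 kcal/mol. And the calculation finds that going from B3LYP-D3(BJ)/def2-SVP to ωB97X-D/6-311+G(d,p)//B3LYP-D3(BJ)/def2-SVP, in electronic energy in the gas phase, raises the barrier by 3.2 kcal/mol.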